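On the left of `c1(C(C)(C)C)ccc(cc1)C(=O)N1CCC(CC1)n1c2c(nc1NC(C)C)c([c:3]([Cl:5])c(Cl)c2)C(N(C)C)=O.C[S-:8]>>c1(C(C)(C)C)ccc(cc1)C(N1CCC(CC1)n1c(nc2c1cc([c:3](c2C(=O)N(C)C)[S:8]C)Cl)NC(C)C)=O.[Cl-:5]`, C3 carries Cl5. One ring neighbour of C3 bears the dimethylamide group and the other bears a second chlorine. The methanethiolate holds its negative charge on S8.

On the right of the arrow, C3 carries S8 with its methyl group, and Cl5 stands alone as chloride. The C3-S8 bond forms and the C3-Cl5 bond breaks in the same step. The second chlorine and the dimethylamide group stand in their places on both sides.

The change drawn is an attack by an anionic nucleophile at an aromatic carbon that carries a halogen.

How high is the saddle point between the two sides? Is that height one number, or does it depend on the kind of energy and on where the count begins?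

Throughout, values are gas-phase electronic energy, counted from the separate molecules, unless noted. The origin of both energies and geometries is a neural network potential named OrbMol v2. For the substrate and the methanethiolate, the calculation finds a 4.2 kcal/mol barrier in electronic energy above the separate molecules. The barrier belongs to one starting conformer.

What does that number become in free energy? The free energy here treats low modes after Grimme: each vibration's entropy lies between that of a harmonic oscillator and that of a free rotor, and the softer the vibration, the closer to the rotor, while zero-point energy and enthalpy stay harmonic. The same saddle point carries a 14.9 kcal/mol barrier in free energy (298 K, 1 atm, low modes after Grimme) above the separated molecules. On the scale of free energy, the barrier from the separate molecules lies 10.7 kcal/mol higher than in electronic energy.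

From where is the barrier counted: from the substrate and the methanethiolate apart, or from the minimum that the two form together? From the complex of the two partners the electronic barrier is 28.6 kcal/mol higher than from the isolated molecules. The step carries a 32.8 kcal/mol barrier in electronic energy above the partners' complex. Beside it stands a 32.6 kcal/mol barrier in free energy above the partners' complex.

And where does the step lead? The step has a reaction energy of -33.8 kcal/mol in electronic energy between the path's two minima, with the products still together as one complex (a count from the complex of the reactants, not from the separate molecules). The potential was fitted to ωB97M-V with def2-TZVPD. A shift fitted to DFT on like steps lowered the energy of the saddle point by three tenths of a kcal/mol.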